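`COc1ccccc1[S@:2](=O)[O:4][CH2:9][C:1]#[CH:5]`

A: Start with what sits around the reacting atoms. S2 bears an aryl ring with a methoxy group beside the point of attachment, an oxo oxygen, and O4. O4 is bonded to the methylene carbon C9, C9 is bonded to the alkyne carbon C1, and the alkyne ends in C5, which carries a hydrogen.

B: And the step as drawn?

A: It runs `COc1ccccc1[S@:2](=O)[O:4][CH2:9][C:1]#[CH:5]>>COc1ccccc1[S@@:2](=O)([CH:5]=[C:1]=[CH2:9])=[O:4]`.

B: Which bonds have to change?

A: C5-S2 forms and C9-O4 breaks. C1-C9 rises to a double bond, O4-S2 gains double-bond character, and C5-C1 goes from a triple bond to a double bond. The aryl ring and the oxo oxygen stay on S2.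

The step drawn here, read from left to right, is a [2,3] rearrangement of a propargyl sulfinate to an allenyl sulfone.

B: Where does the saddle point come from?

A: The saddle point and the minima on both sides were optimised at B3LYP-D3(BJ)/def2-SVP, in gas phase. At the saddle point the reacting atoms form a ring of five atoms: S2, O4, C9, C1 and C5. Every other level is a single point on those structures.

B: Then the questions are plain. How high is the barrier at the level of the optimisation? What do the single points give? And how far does each one stand from that first number?

A: Take them in turn. Barriers are counted from the reactant at its lowest located minimum; unless something else is named they are given in electronic energy, in the gas phase, at B3LYP-D3(BJ)/def2-SVP. Passing the saddle point costs a barrier of 31.8 kcal/mol at B3LYP-D3(BJ)/def2-SVP in the gas phase, in electronic energy, above the reactant at its lowest located minimum.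

B: And the single points?

A: The first of them gives a barrier of 33.0 kcal/mol at ωB97X-D/6-311+G(d,p)//B3LYP-D3(BJ)/def2-SVP in the gas phase, in electronic energy, above the reactant at its lowest located minimum. The second gives a barrier of 26.9 kcal/mol at ωB97X-D/def2-TZVP//B3LYP-D3(BJ)/def2-SVP in the gas phase, in electronic energy, above the reactant at its lowest located minimum.

B: Where does the allenyl sulfone lie relative to the sulfinate?

A: At the level of the optimisation the step has a reaction energy of -0.8 kcal/mol at B3LYP-D3(BJ)/def2-SVP in the gas phase, in electronic energy, between the reactant and the product, each at its lowest located minimum. The first single point has a reaction energy of -3.5 kcal/mol at ωB97X-D/6-311+G(d,p)//B3LYP-D3(BJ)/def2-SVP in the gas phase, in electronic energy, between the reactant and the product, each at its lowest located minimum. The second has a reaction energy of -16.1 kcal/mol at ωB97X-D/def2-TZVP//B3LYP-D3(BJ)/def2-SVP in the gas phase, in electronic energy, between the reactant and the product, each at its lowest located minimum.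

B: Back to the barrier. What is the shift for the first single point, measured against the level of the optimisation?

A: In electronic energy in the gas phase, the change from B3LYP-D3(BJ)/def2-SVP to ωB97X-D/6-311+G(d,p)//B3LYP-D3(BJ)/def2-SVP raises the barrier, counted from the reactant at its lowest located minimum, by 1.2 kcal/mol.

B: And for the second?

A: In electronic energy in the gas phase, the change from B3LYP-D3(BJ)/def2-SVP to ωB97X-D/def2-TZVP//B3LYP-D3(BJ)/def2-SVP lowers the barrier, counted from the reactant at its lowest located minimum, by 4.9 kcal/mol.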